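`C=[C:9](N)[CH2:8]/[C:4](O)=[CH:5]\C`

C9 carries an amino group and a terminal methylene. C8 is a methylene that joins C9 to C4. C4 carries a hydroxyl group and is double-bonded to C5, and C5 carries a methyl group. The step as drawn is `C=[C:9](N)[CH2:8]/[C:4](O)=[CH:5]\C>>C=[C:9](N)[CH:5](C)[C:4](O)=[CH2:8]`. C9-C5 forms and C8-C9 breaks in this step, C8-C4 rises to a double bond and C4-C5 drops to a single bond. The reacting atoms C9, C5, C4 and C8 form a ring of four atoms at the transition state.

The forecaster pictured C9 moving from one end of the C8-C4-C5 allyl unit to the other. The forecaster expected such a carbon shift to be costly. It reasoned that the amino group on C9 would stabilize the migrating carbon and that the hydroxyl group on C4 would stabilize the allyl fragment. The forecaster judged that the barrier would lie below that of a bare alkyl shift. The forecaster expected C8-C9 to stretch ahead of any close contact between C9 and C5. The transition state should lie roughly midway in geometry. The forecaster concluded that the path would show two stages, cleavage and reorganization and then closure of C9-C5.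

Barriers are counted from the minimum at the reactant end of the path; unless something else is named they are given in electronic energy, in the gas phase, at B3LYP-D3(BJ)/def2-SVP. Throughout, charges are IAO charges and bond orders are Wiberg bond orders in the IAO basis. The bonds to watch on the climb are C9-C5 and C8-C9. 25% into the stretch of the path in which the bonds change, the electronic energy at B3LYP-D3(BJ)/def2-SVP in the gas phase stands at 65.1 kcal/mol above the minimum at the reactant end of the path; C9-C5 is 2.51 Å long (bond order 0.08), C8-C9 is 2.01 Å long (0.71). Where does the transition state lie? The transition state lies at 54% of the stretch of the path in which the bonds change. The saddle point carries a 94.3 kcal/mol barrier in electronic energy above the minimum at the reactant end of the path at ωB97M-V/def2-TZVP//B3LYP-D3(BJ)/def2-SVP in the gas phase. On the path itself the climb comes out as an 89.6 kcal/mol barrier in electronic energy above the minimum at the reactant end of the path at B3LYP-D3(BJ)/def2-SVP in the gas phase. The blind forecast of 38.0 kcal/mol for the barrier in electronic energy above the minimum at the reactant end of the path at B3LYP-D3(BJ)/def2-SVP in the gas phase came out 51.6 kcal/mol too low. As for the position of the saddle point, the blind forecast that the transition state would be central holds: judged by how far the bond changes have come at the transition state, 50% on average (under 40% early, over 60% late), the transition state is central; the per cent of the stretch says where it lies on the way, which is another measure.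

Do the two bonds change together or one after the other? The blind forecast that C8-C9 would change before C9-C5 along the path holds: along the path C9-C5 lags behind C8-C9. In numbers, C8-C9 reaches half of its change at 41% of the stretch of the path in which the bonds change, and C9-C5 reaches half of its change at 67% of that stretch. Now the shape of the path. The blind forecast that the path would run in two stages does not hold: the path has a single stage.

Past the saddle point, the bond to look at is C9-C5. 74% into the stretch of the path in which the bonds change, the electronic energy at B3LYP-D3(BJ)/def2-SVP in the gas phase stands at 75.3 kcal/mol above the minimum at the reactant end of the path; C9-C5 is 2.04 Å long (bond order 0.63), C8-C9 is 2.54 Å long (0.05). The point at 74% of that stretch is not the path's end: its energy stands 75.8 kcal/mol above the minimum at the product end of the path. The calculation gives a -0.5 kcal/mol reaction energy in electronic energy between the minima at the two ends of the path at B3LYP-D3(BJ)/def2-SVP in the gas phase.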